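`Clc1cccc([N:5]=[N+:6]=[N-:1])c1.COC(=O)[CH:2]=[CH2:9]`

Reading the drawing before anything else. N5 is the azide nitrogen that carries the aryl ring, and the chlorine stands meta to N5 on that ring, so it sits on no reacting atom. N6 is the central azide nitrogen, with a formal positive charge. N1 is the terminal one, with a formal negative charge and no substituent. On the alkene, C2 carries the methyl ester group and one hydrogen, and C9 is the methylene end.

The reaction as drawn: `Clc1cccc([N:5]=[N+:6]=[N-:1])c1.COC(=O)[CH:2]=[CH2:9]>>COC(=O)[C@@H:2]1[N:5](c2cccc(Cl)c2)[N:6]=[N:1][CH2:9]1`.

As drawn, from left to right, this step is a 1,3-dipolar cycloaddition of an azide to an alkene.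

Two bonds form, N5-C2 and N1-C9. The drawing pairs the two substituted atoms, aryl-bearing N5 with ester-bearing C2, and it pairs unsubstituted N1 with the methylene end C9. N5, N6, N1, C9 and C2 make up a ring of five atoms in the drawn product, and C2 is a stereocentre there. C2-C9 drops to a single bond, and so does N5-N6. The formal charges on N6 and N1 are gone in the drawn product, where those two atoms share a double bond.

Now the path. What follows is electronic energy at B3LYP-D3(BJ)/def2-SVP in the gas phase, with each barrier counted from the complex of the two partners, wherever nothing else is named. The bond orders are of Wiberg's kind, in the IAO basis and the charges are IAO charges.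

Take the pairs N5 with C2 and N1 with C9.

At 4% of the stretch of the path in which the bonds change, the electronic energy at B3LYP-D3(BJ)/def2-SVP in the gas phase is 7.8 kcal/mol above the complex of the two partners, with N5-C2 at 2.57 Å (bond order 0.05), N1-C9 at 2.50 Å (0.08).

Where does the transition state lie?

The transition state comes at 45% of the stretch of the path in which the bonds change.

How high does it stand?

The climb comes out as a 17.9 kcal/mol barrier in electronic energy above the complex of the two partners at B3LYP-D3(BJ)/def2-SVP in the gas phase. Next to it stands a 22.7 kcal/mol barrier in electronic energy above the complex of the two partners at ωB97M-V/def2-TZVP//B3LYP-D3(BJ)/def2-SVP in the gas phase.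

How far have the two forming bonds come at the transition state?

The two forming bonds have made 38% of their change in bond order at the transition state, on average: by that measure (under 40% early, over 60% late) it is early; where it lies on the way, in per cent of the stretch, is another measure.

For my own reference on the geometry: the reacting atoms form a ring of five atoms at the transition state, and it is s-cis, meaning the oxygen of the carbonyl group on C2 stands on the same side of its bond to C2 as the double bond C2-C9. The path runs in one stage.

Now look again at N5-C2 and N1-C9.

At 99% of the stretch of the path in which the bonds change, the electronic energy at B3LYP-D3(BJ)/def2-SVP in the gas phase is 8.6 kcal/mol below the complex of the two partners, with N5-C2 at 1.59 Å (bond order 0.87), N1-C9 at 1.49 Å (0.98).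

From the point at 99% of that stretch the energy has 8.5 kcal/mol yet to fall to the minimum at the product end of the path. The step has a -17.1 kcal/mol reaction energy in electronic energy between the minima at the two ends of the path at B3LYP-D3(BJ)/def2-SVP in the gas phase.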